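`CC[C:4](C)=[N+:9]=[N-:2].C[C:8]#[C:3]Br`

Student: How high is the barrier for this ring closure, and how does the number depend on the level at which it is evaluated?

Tutor: Start with the bonds. Two bonds form: C4-C8 forms between the diazo carbon and the methyl-bearing carbon of the alkyne, and N2-C3 forms between the terminal nitrogen and the bromine-bearing carbon. You can read this off the labelled reaction, `CC[C:4](C)=[N+:9]=[N-:2].C[C:8]#[C:3]Br>>CC[C@@:4]1(C)[N:9]=[N:2][C:3](Br)=[C:8]1C`. In `CC[C:4](C)=[N+:9]=[N-:2]`, C4 carries an ethyl and a methyl group and is joined to N9, which bears the formal positive charge, while N2 bears the negative one. In `C[C:8]#[C:3]Br`, C8 holds the methyl group and C3 the bromine. The triple bond C8-C3 drops to a double bond in the product `CC[C@@:4]1(C)[N:9]=[N:2][C:3](Br)=[C:8]1C`, and C4-N9 drops to a single bond. The formal charges are gone in the product, and C4 has become a carbon with four different neighbours. At the saddle point the reacting atoms C4, N9, N2, C3 and C8 form a ring of five atoms.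

Now your question needs an energy, and an energy needs a convention. Let me fix it once: what follows is electronic energy at B3LYP-D3(BJ)/def2-SVP in the gas phase wherever nothing else is named, with each barrier counted from the separated molecules. What does the climb to the saddle point cost at the geometry's own level, and what do single points at the other levels make of the same structures? Here is what the calculation finds: with the saddle point and the minima on both sides kept as optimised at B3LYP-D3(BJ)/def2-SVP, the barrier in electronic energy above the separated molecules in the gas phase comes to 10.2 kcal/mol at B3LYP-D3(BJ)/def2-SVP, 15.0 kcal/mol at M06-2X/def2-TZVP and 13.3 kcal/mol at ωB97X-D/def2-SVP.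

Now the shifts. How does each single point stand against the geometry's own level? The calculation has it that in electronic energy in the gas phase, the change from B3LYP-D3(BJ)/def2-SVP to M06-2X/def2-TZVP//B3LYP-D3(BJ)/def2-SVP raises the barrier, counted from the separated molecules, by 4.8 kcal/mol. Likewise, in electronic energy in the gas phase, the change from B3LYP-D3(BJ)/def2-SVP to ωB97X-D/def2-SVP//B3LYP-D3(BJ)/def2-SVP raises the barrier, counted from the separated molecules, by 3.1 kcal/mol.

What lies on the far side of the saddle point? At the geometry's own level the step comes with a -61.1 kcal/mol reaction energy in electronic energy between the separate, relaxed molecules of the two sides at B3LYP-D3(BJ)/def2-SVP in the gas phase. The single points on the optimised structures give a -59.4 kcal/mol reaction energy in electronic energy between the separate, relaxed molecules of the two sides at M06-2X/def2-TZVP//B3LYP-D3(BJ)/def2-SVP in the gas phase. The remaining level yields a -66.8 kcal/mol reaction energy in electronic energy between the separate, relaxed molecules of the two sides at ωB97X-D/def2-SVP//B3LYP-D3(BJ)/def2-SVP in the gas phase.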